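I start from the drawing: `Cl[C:3]1=[CH:5]CC[CH:6]=[CH:7]1.CC(=O)[C:4]#[CH:2]>>CC(=O)[C:4]1=[CH:2][C@H:6]2CC[C@@H:5]1[C:3](Cl)=[CH:7]2`. Chlorine sits on C3, which is double-bonded to C5 and singly bonded to C7. C7 is double-bonded to C6. So the six-membered ring carries a diene with C5 and C6 as its ends, and two methylene groups link those ends on the other side of the ring. In the other molecule, the acetyl group sits on C4. C2 is the other end of the triple bond, with a hydrogen on it. Two bonds form: C5-C4 and C6-C2. The carbon bearing the acetyl group therefore joins C5, the ring carbon next to the chlorine-bearing C3. C5-C3 drops to a single bond. C7-C6 drops to a single bond. C3-C7 rises to a double bond. C4-C2 drops to a double bond.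

As drawn, from left to right, this step is a Diels-Alder reaction with an alkyne as the dienophile. Turning an acyl group about its bond to the alkyne carbon can give more than one saddle point, and only one of them is given here, so its barrier is not shown to be the lowest; in a check of twelve reactions of ester and ketone alkynes (b3lyp-d3bj with def2-svp, three starts each, one group turned) two or three were found, the next about as high as the lowest on ten.

The saddle point and the minima on both sides were optimised at B3LYP-D3(BJ)/def2-SVP, in the gas phase. At the saddle point, the reacting atoms form a ring of six atoms. Every other level is a single point on those geometries. How high is the barrier? How far does that number differ from level to level? What does each level give for the reaction energy? Unless something else is named, an energy here is an electronic energy at B3LYP-D3(BJ)/def2-SVP in the gas phase and a barrier is counted from the separated molecules.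

I take the shifts first. I begin with the level that keeps the basis set and leaves out the dispersion term. Set against B3LYP-D3(BJ)/def2-SVP, B3LYP/def2-SVP//B3LYP-D3(BJ)/def2-SVP raises the barrier, counted from the separated molecules, by 10.5 kcal/mol; both barriers are in electronic energy in the gas phase. Now I keep the functional and the dispersion term and change the basis set. Set against B3LYP-D3(BJ)/def2-SVP, B3LYP-D3(BJ)/6-31G(d)//B3LYP-D3(BJ)/def2-SVP moves the barrier, counted from the separated molecules, by 0.4 kcal/mol: the two values count as about the same; both barriers are in electronic energy in the gas phase. Another basis set, same functional. Set against B3LYP-D3(BJ)/def2-SVP, B3LYP-D3(BJ)/def2-TZVP//B3LYP-D3(BJ)/def2-SVP raises the barrier, counted from the separated molecules, by 4.1 kcal/mol; both barriers are in electronic energy in the gas phase. Now a different functional with a different basis set. Set against B3LYP-D3(BJ)/def2-SVP, M06-2X/6-311+G(d,p)//B3LYP-D3(BJ)/def2-SVP raises the barrier, counted from the separated molecules, by 6.2 kcal/mol; both barriers are in electronic energy in the gas phase. One functional remains, on the original basis set. Set against B3LYP-D3(BJ)/def2-SVP, ωB97X-D/def2-SVP//B3LYP-D3(BJ)/def2-SVP raises the barrier, counted from the separated molecules, by 5.6 kcal/mol; both barriers are in electronic energy in the gas phase.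

Now I turn to the barriers themselves, in the same order of levels. On the geometries optimised at B3LYP-D3(BJ)/def2-SVP, the saddle point's and those of the minima on both sides, the barrier in electronic energy above the separated molecules in the gas phase comes to 8.6 kcal/mol at B3LYP-D3(BJ)/def2-SVP, 19.1 kcal/mol at B3LYP/def2-SVP, 8.2 kcal/mol at B3LYP-D3(BJ)/6-31G(d), 12.7 kcal/mol at B3LYP-D3(BJ)/def2-TZVP, 14.8 kcal/mol at M06-2X/6-311+G(d,p) and 14.2 kcal/mol at ωB97X-D/def2-SVP.

Now the reaction energies, in that order again, each for the whole step from left to right. I begin with a -58.9 kcal/mol reaction energy between the separate, relaxed molecules of the two sides, in electronic energy at B3LYP-D3(BJ)/def2-SVP in the gas phase. Beside it I write a -49.8 kcal/mol reaction energy between the separate, relaxed molecules of the two sides, in electronic energy at B3LYP/def2-SVP//B3LYP-D3(BJ)/def2-SVP in the gas phase. Then comes a -59.0 kcal/mol reaction energy between the separate, relaxed molecules of the two sides, in electronic energy at B3LYP-D3(BJ)/6-31G(d)//B3LYP-D3(BJ)/def2-SVP in the gas phase. Next I note a -50.9 kcal/mol reaction energy between the separate, relaxed molecules of the two sides, in electronic energy at B3LYP-D3(BJ)/def2-TZVP//B3LYP-D3(BJ)/def2-SVP in the gas phase. I also have a -56.0 kcal/mol reaction energy between the separate, relaxed molecules of the two sides, in electronic energy at M06-2X/6-311+G(d,p)//B3LYP-D3(BJ)/def2-SVP in the gas phase. I end on a -63.7 kcal/mol reaction energy between the separate, relaxed molecules of the two sides, in electronic energy at ωB97X-D/def2-SVP//B3LYP-D3(BJ)/def2-SVP in the gas phase.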